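Bonds to make and break in `CC[N+:4](=[CH2:7])[O-:9].C/[CH:5]=[N:6]/C>>CC[N:4]1[CH2:7][C@@H:5](C)[N:6](C)[O:9]1`: C7-C5 and O9-N6 are the two that form, and no bond breaks outright. The step drawn here, read from left to right, is a 1,3-dipolar cycloaddition of a nitrone to an imine. This way round is one of two ways in which these two partners could add; calculation alone does not settle which way such partners take in an experiment.

On the left, the nitrone `[CH2:7]=[N+:4]([O-:9])CC` has N4 carrying an ethyl group and a formal plus charge, with a double bond to the methylene carbon C7 and a single bond to O9, which carries a formal minus charge. The imine `C/[CH:5]=[N:6]/C` has a double bond between C5 and N6; C5 bears one methyl group and one hydrogen, N6 bears one methyl group, and the two methyl groups are drawn trans. On the right, `CC[N:4]1[CH2:7][C@@H:5](C)[N:6](C)[O:9]1` is a neutral, saturated five-membered ring running N4, C7, C5, N6, O9 and back to N4. C7-N4 drops to a single bond, and C5-N6 drops to a single bond. C5 is now a stereocentre, drawn as one configuration.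

The two levels differ in how the energy is computed, not in the structures: the geometries are those of B3LYP-D3(BJ)/def2-SVP; reaction energies are differences between the separate, relaxed molecules of the two sides; the energies are electronic, in the gas phase. This step's reaction energy reads 2.9 kcal/mol at B3LYP-D3(BJ)/def2-SVP and -0.4 kcal/mol at ωB97M-V/def2-TZVP: a shift of -3.3 kcal/mol; the two levels give the reaction energy opposite signs. For this class (73 counted steps), the median shift is -2.9 kcal/mol and eight of ten fall between -5.4 kcal/mol and -1.5 kcal/mol; this step, not one of those counted, lies inside that span. With a further step of this class in hand, its reaction energy at B3LYP-D3(BJ)/def2-SVP less 2.9 kcal/mol stands for the one at ωB97M-V/def2-TZVP, with a margin of 2.5 kcal/mol (how far that span reaches from its median); it is the shift's spread that the margin measures: how near either level comes to the true value is another matter. For this step the rule yields 2.9 kcal/mol less 2.9 kcal/mol, that is 0.0 kcal/mol; at ωB97M-V/def2-TZVP the calculation gives -0.4 kcal/mol, 0.4 kcal/mol away, inside the margin.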